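`CC(=O)[CH:7]=[N+:9]=[N-:6].C[C:3]1=[C:1](C)C(=O)OC1=O`

What has to be made and broken here: C7-C3, N6-C1, anything else? Read it off the reaction as drawn: `CC(=O)[CH:7]=[N+:9]=[N-:6].C[C:3]1=[C:1](C)C(=O)OC1=O>>CC(=O)[C@@H:7]1[N:9]=[N:6][C@:1]2(C)C(=O)OC(=O)[C@:3]12C`. The step drawn here, read from left to right, is a 1,3-dipolar cycloaddition of a diazo compound to an alkene. On the left you have two molecules. The diazo compound carries an acetyl group and one hydrogen on C7, and its chain runs from C7 through N9 to N6, with the formal plus charge on N9 and the formal minus charge on N6. Its partner is a cyclic anhydride with five ring atoms: two carbonyl carbons joined through the ring oxygen, and two alkene carbons between them. Which atoms are those alkene carbons? They are C3 and C1, doubly bonded to each other, each bearing a methyl group and a ring carbonyl group. On the right you have one molecule. Which bonds are new? C7-C3 forms, and N6-C1 forms. Is any bond lost outright? None is: C7-N9 drops to a single bond, and C3-C1 drops to a single bond. What does each reacting carbon hold in the product? C7 holds its hydrogen, the acetyl group, N9 and C3. C1 holds its methyl group, its ring carbonyl group, C3 and N6. C3 holds its methyl group, its ring carbonyl group, C1 and C7. The formal charges are gone, and N9 stands doubly bonded to N6. You now count two rings: the anhydride ring and a new ring of five atoms, three carbons and two nitrogens, sharing one carbon-carbon bond. A reaction energy is the difference between the separate, relaxed molecules of the two sides; the two levels differ in how the energy is computed, not in the structures: the geometries are those of B3LYP-D3(BJ)/def2-SVP; the energies are electronic, in the gas phase. This step's reaction energy is -3.3 kcal/mol at B3LYP/def2-SVP and -14.4 kcal/mol at B3LYP-D3(BJ)/def2-SVP, a shift of -11.1 kcal/mol. In this class, with 719 steps counted, shifts run from -9.7 kcal/mol to -6.3 kcal/mol in eight cases of ten, with a median of -7.8 kcal/mol; this step, one of those counted, lies under that span. For a further step in this class, its reaction energy at B3LYP/def2-SVP less 7.8 kcal/mol stands for the one at B3LYP-D3(BJ)/def2-SVP, with a margin of 1.9 kcal/mol, that span's farthest reach from its median; it is the shift's spread that the margin measures: how near either level comes to the true value is another matter. This step by the rule: -3.3 kcal/mol less 7.8 kcal/mol comes to -11.1 kcal/mol; the value computed at B3LYP-D3(BJ)/def2-SVP is -14.4 kcal/mol; the difference, 3.3 kcal/mol, is outside the margin.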